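In `CC(C)(C)[C:8](=[CH2:6])[CH2:7][N+:2](C)(C)[O-:3]>>CC(C)(C)[C:8]([CH2:6][O:3][N:2](C)C)=[CH2:7]`, a tert-butyl group sits on C8 and two methyl groups sit on N2. The step drawn here, read from left to right, is a [2,3]-Meisenheimer rearrangement of an allylic amine oxide. The reactant is an overall neutral molecule that carries two formal charges: N2 bears the positive one and O3 the negative one. Besides its two methyl groups, N2 is bonded to O3 and to the methylene carbon C7. C7 is joined to C8, and C8 is doubly bonded to the terminal methylene carbon C6. The reacting atoms therefore form an open chain in the reactant, in the sequence O3, N2, C7, C8, C6, with O3 and C6 at its two ends. The product has no formal charges. In it, O3 bridges C6 and N2, and N2 has three single bonds, to O3 and to the two methyl carbons. The new bond on the product side is C6-O3, which joins the two ends of the chain, and C7-N2 breaks. C8-C7 rises to a double bond, which makes C7 the terminal methylene carbon of the product, and C6-C8 drops to a single bond. The energies are electronic, in the gas phase; reaction energies are differences between the reactant and the product, each at its lowest located minimum; both levels are run on one set of geometries, from B3LYP-D3(BJ)/def2-SVP. At B3LYP-D3(BJ)/def2-SVP this step's reaction energy is -14.8 kcal/mol; at B3LYP-D3(BJ)/def2-TZVP it is -12.2 kcal/mol: a shift of +2.6 kcal/mol. Within the class, over 33 counted steps, the same change of level shifts the reaction energy by +3.7 kcal/mol in the median, by +2.6 kcal/mol to +4.3 kcal/mol in eight of ten; this step, one of those counted, lies at the lower end of that span. On a further step of the class, the class's rule gives that step's reaction energy at B3LYP-D3(BJ)/def2-TZVP as the one at B3LYP-D3(BJ)/def2-SVP plus 3.7 kcal/mol, give or take 1.1 kcal/mol, as far as that span reaches from the median; that margin is on the change of level alone. On this step: -14.8 kcal/mol plus 3.7 kcal/mol gives -11.1 kcal/mol; the value computed at B3LYP-D3(BJ)/def2-TZVP is -12.2 kcal/mol, 1.1 kcal/mol away, inside the margin.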